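`CCC[C:7]#[N+:3][S-:2].C[CH:8]=[CH2:6]>>CCC[C:7]1=[N:3][S:2][CH2:6][C@@H:8]1C`

`CCC[C:7]#[N+:3][S-:2].CS[CH:8]=[CH2:6]>>CCC[C:7]1=[N:3][S:2][CH2:6][C@@H:8]1SC`

The pair shown is made of two reactions of a single class: from left to right as drawn, a 1,3-dipolar cycloaddition of a nitrile sulfide to an alkene each time.

Both reactions start from one nitrile sulfide: a propyl chain on C7, C7 triple-bonded to N3, and N3 bonded to S2, with a positive formal charge on N3 and a negative one on S2. Its partner on the left-hand side is an alkene in each case, with a methylene end, C6, double-bonded to C8. The methyl member has a methyl group on C8. The methylthio member has a methylthio group there instead, joined to C8 through its own sulfur, which is a separate atom from S2. On the right-hand side, each member is one molecule: a five-membered ring of C7, N3, S2, C6 and C8, with the formal charges gone. Two bonds are new, C7-C8 and S2-C6. No bond is gone entirely: C8-C6 drops to a single bond, and C7-N3, triple on the left, is drawn double on the right. So the changed group sits directly on an atom whose bonds change, on both sides: on the left C8 is an alkene carbon, on the right a ring carbon bonded to C7 and C6.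

Lower means further towards the negative; at 1.0 kcal/mol or less apart, two reaction energies are too close to call; either member's reaction energy is a difference between the separate, relaxed molecules of the two sides: right-hand side less left-hand side; gas phase and electronic energy are common to the four reaction energies; at neither level is a structure relaxed again: reactants and products stand as optimised at B3LYP-D3(BJ)/def2-SVP.

At M06-2X/def2-TZVP, -44.4 kcal/mol is computed as the reaction energy of the methyl member, -42.8 kcal/mol as that of the methylthio member: a difference of 1.6 kcal/mol, and the methyl member lies lower.

Taken at ωB97M-V/def2-TZVP, the reaction energy is -49.8 kcal/mol in the methyl member's case and -48.8 kcal/mol in the methylthio member's: a difference of 1.0 kcal/mol, too close to call.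

The difference, the methylthio member's reaction energy less the methyl member's, is itself a reaction energy: that of a formal exchange, the methylthio member's reaction run forwards and the methyl member's run backwards.

As the level changes, the methyl member's reaction energy shifts by -5.4 kcal/mol, the methylthio member's by -6.0 kcal/mol; the difference between the two changes by 0.6 kcal/mol, from +1.6 kcal/mol to +1.0 kcal/mol.

For 1,131 pairs from 621 reactions of the class, 0.4 kcal/mol is the median size of a difference's change, 6.0 kcal/mol that of a reaction energy's shift; in eight pairs out of ten the change is 0.8 kcal/mol or less; 890 pairs can be ranked at M06-2X/def2-TZVP, and at ωB97M-V/def2-TZVP the ranking is unchanged in 823, reversed in none and lost, as too close, in 67; that count includes this pair.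

In the case of one more pair from this class, estimate the difference at ωB97M-V/def2-TZVP by the one at M06-2X/def2-TZVP; eight times out of ten the two lie within 0.8 kcal/mol; the lower member stays the lower in 823 of 890 pairs that can be ranked; one reaction energy alone shifts by 6.0 kcal/mol in the median, at least double the 0.4 kcal/mol of a difference; agreement between the two settings is counted; the accuracy of either level is a separate matter.

This pair: a change of 0.6 kcal/mol in the difference, within the 0.8 kcal/mol that covers eight pairs in ten; the methyl member lies lower at M06-2X/def2-TZVP, while at ωB97M-V/def2-TZVP no lower member can be named.

How often such an estimate holds was counted on some computed cases of the class; for further cases it may hold less often.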